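I read a computed path the way I read a scheme on the board: structures, then the bonds that have to change. At the reactant end of the path the two partners still carry all their drawn bonds, and the whole change is this: `C[C:1]#[N+:4][O-:6].c1csc([CH:9]=[O:7])c1>>C[C:1]1=[N:4][O:6][C@H:9](c2cccs2)[O:7]1`.

As drawn, from left to right, this step is a 1,3-dipolar cycloaddition of a nitrile oxide to a carbonyl group.

Take the left partner. A methyl group sits on C1, C1 is drawn with a triple bond to N4, N4 carries the plus charge, and O6 on N4 carries the minus charge. Now the right partner, an aldehyde. C9 is the aldehyde carbon: it holds one hydrogen, it has a double bond to O7, and it is joined to a five-membered ring with sulfur in it, at the ring carbon next to the sulfur.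

Two bonds form. C1-O7 joins the carbon of the left partner to the carbonyl oxygen, and O6-C9 joins the oxygen of the left partner to the aldehyde carbon. The drawing shows no bond breaking outright. O7-C9 drops to a single bond, and C1-N4 is drawn double on the right-hand side, where the formal charges are gone. Read around the new ring: C1, N4, O6, C9, O7, five atoms, with the methyl group on C1 and the sulfur ring on C9.

The setting, unless another is named: electronic energy, B3LYP-D3(BJ)/def2-SVP, the gas phase, with a barrier measured from the complex of the two partners. The bond orders are of Wiberg's kind, in the IAO basis.

How far apart do C1 and O7 stand, and O6 and C9, partway up the climb? At 26% of the stretch of the path in which the bonds change, the electronic energy at B3LYP-D3(BJ)/def2-SVP in the gas phase is 14.8 kcal/mol above the complex of the two partners, with C1-O7 at 2.09 Å (bond order 0.17), O6-C9 at 2.28 Å (0.17).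

Where does the transition state lie? The transition state is reached at 40% of the stretch of the path in which the bonds change.

How high is that pass? The calculation finds a barrier that comes to 17.1 kcal/mol above the complex of the two partners, in electronic energy at B3LYP-D3(BJ)/def2-SVP in the gas phase. Beside it stands a barrier that comes to 17.5 kcal/mol above the complex of the two partners, in electronic energy at ωB97M-V/def2-TZVP//B3LYP-D3(BJ)/def2-SVP in the gas phase.

How far have the two forming bonds got at the pass, going by bond order? The two forming bonds have made 31% of their change in bond order at the transition state, on average: by that measure (under 40% early, over 60% late) it is early; where it lies on the way, in per cent of the stretch, is another measure. Along the path the bonds change in one stage.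

Beyond the transition state, how long are C1-O7 and O6-C9, and where does the energy stand? At 74% of the stretch of the path in which the bonds change, the electronic energy at B3LYP-D3(BJ)/def2-SVP in the gas phase is 0.6 kcal/mol below the complex of the two partners, with C1-O7 at 1.50 Å (bond order 0.86), O6-C9 at 1.87 Å (0.62).

The point at 74% of that stretch is not the path's end: its energy stands 21.0 kcal/mol above the minimum at the product end of the path. The step as a whole has a reaction energy that comes to -21.6 kcal/mol between the minima at the two ends of the path, in electronic energy at B3LYP-D3(BJ)/def2-SVP in the gas phase. With the geometries unchanged, a better level, ωB97M-V/def2-TZVP, gives this step a reaction energy of -32.3 kcal/mol.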